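I start from this drawing. `c1cc[cH:2][c:1]([c:5]1[CH3:6])-[n:10]1[c:4]([CH2:7]n2c3ncnc(c3nc2)N)nn2ccc(c2[c:3]1=[O:8])C` I begin at the methyl on the five-membered ring. I walk round that ring to its nitrogen at the fusion and cross into the six-membered ring. There I reach C4. It holds a methylene, and the methylene holds a ring nitrogen of an amino purine. Next comes N10. Then C3 with its carbonyl oxygen O8, which leads back to the fusion carbon. N10 also holds the aryl ring through C1. My moving part is N10-C1. What happens here is the passage of two linked aromatic rings through a common plane. Of the four atoms beside the axis, C5 bears a methyl group, C2 bears a hydrogen, C4 bears a methylene carbon and C3 bears a carbonyl oxygen. At the transition state C4 faces C2 and C3 faces C5. Behind the energies and coordinates stands OrbMol v2, which is a neural network potential.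

The forecaster, holding only the drawing and the motion, began with the starting form. It judged that the aryl ring stood almost perpendicular to the heterocycle, which kept the methyl away from both O8 and the methylene, and that overlap across N10-C1 was too weak to compete; it allowed a small tilt for the methyl leaning toward the carbonyl side and for contacts with the purine. In the passage it saw the methyl pressed against O8 and H2 pressed against the methylene, and it took this as the gentler route, with small oxygen facing the methyl and the hydrogen meeting the larger group, yet still a severe double clash. Relief, it reasoned, had to come from splayed exocyclic bonds, from N10-C1 bending out of plane and from buckled rings. The methylene could rotate its hydrogens and swing the purine away, so the purine added little, and the fused five-membered ring opened the angles near the carbonyl a little. It settled on a high barrier, enough to hold the forms apart.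

Now I turn to the calculation. The potential was fitted to ωB97M-V with def2-TZVPD. The twist about N10-C1 reads 3° at the saddle point, against about 70° in the form it leaves and about 85° in the form it reaches. For the twist at the start the forecast stood at 85°, about 15° too wide. The torsion C4-N10-C1-C5 is -179° at the transition state. In the form it leaves the angle C3-N10-C1 is 117°, at the saddle point 125°, in the form it reaches 117°. N10-C1 goes from 1.44 Å through 1.43 Å in the transition structure to 1.44 Å. I check the contacts next. Where C4 passes C2, the nearest approach is H7···H2 at 1.89 Å. At the saddle point, where C3 meets C5, O8···H6 is down to 2.22 Å. Now the energy. Energies are gas-phase electronic energy, measured from the starting form. I read a 29.3 kcal/mol barrier. The path was followed from one starting conformer. On the barrier the forecaster gave 27.0 kcal/mol, which is 2.3 kcal/mol too low. The same run gives a barrier of 27.5 kcal/mol for the way back. Counted from the start, the final form is 1.8 kcal/mol higher. A second flat form, C4 beside C5, was left out.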